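Reading the groups at the reacting atoms off `CCOC(=O)[C:7](=[CH2:9])[CH2:2][N+:3](C)(C)[O-:4]>>CCOC(=O)[C:7]([CH2:9][O:4][N:3](C)C)=[CH2:2]`: C7 carries the ethyl ester group and stands between two carbons, the terminal methylene C9, joined to it by a double bond, and the methylene C2, joined to it by a single bond. C2 is bonded to N3, a positively charged nitrogen that bears two methyl groups and the negatively charged oxygen O4. As drawn, from left to right, this step is a [2,3]-Meisenheimer rearrangement of an allylic amine oxide.

The reactant is neutral overall, with its two formal charges on the neighbouring atoms N3 and O4. O4 has a single bond to N3 and no other partner, and C9 carries two hydrogens and nothing else. Two bonds are made or broken outright: C9-O4 forms and C2-N3 breaks. In the same step, C9-C7 drops to a single bond and C7-C2 rises to a double bond. In the product `[CH2:2]=[C:7]([CH2:9][O:4][N:3](C)C)C(=O)OCC`, C9 is a methylene bonded to O4, O4 links C9 to N3, both formal charges are gone, and C2 is the new terminal methylene on C7.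

Barriers from the reactant at its lowest located minimum, in electronic energy, in the gas phase, on geometries optimised at B3LYP-D3(BJ)/def2-SVP. +3.0 kcal/mol: by so much this step's barrier moves from B3LYP-D3(BJ)/def2-SVP, 9.7 kcal/mol, to B3LYP-D3(BJ)/def2-TZVP, 12.7 kcal/mol. For that change the class's median is +2.4 kcal/mol over 33 steps computed alike; eight of ten lie between +1.1 kcal/mol and +3.2 kcal/mol; this step lies inside that span. What to allow for on a next step of this class computed alike: 1.3 kcal/mol around the barrier at B3LYP-D3(BJ)/def2-SVP with the class's median added, as in eight of ten or more of these steps. With nothing added this step's barriers at B3LYP-D3(BJ)/def2-SVP and at B3LYP-D3(BJ)/def2-TZVP lie 3.0 kcal/mol apart; adding the median gives 12.1 kcal/mol and leaves 0.6 kcal/mol: within the allowance. The 33 steps counted include this step.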